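`C/[C:4](C[N:1]=[C:3]=O)=[CH:7]/N`

Two bonds form in this reaction, C7-C3 and C4-N1, and nothing is cut loose. Which other reactions change the same bonds, and what can they tell a chemist about this one before it is computed?

The starting material comes first. It is `C/C(=C/N)CN=C=O`, written with labels as `C/[C:4](C[N:1]=[C:3]=O)=[CH:7]/N`. C4 carries a methyl group and a methylene arm that ends in the isocyanate nitrogen N1. C4 is doubly bonded to C7, and C7 bears an amino group. N1 is doubly bonded to C3, which keeps its oxygen throughout. The product is `CC12CN1C(=O)C2N`, with labels `C[C:4]12C[N:1]1[C:3](=O)[CH:7]2N`. In the drawing, C7-C3 is a new bond and C4-N1 is a new bond. C4-C7 drops to a single bond, and N1-C3 drops to a single bond. The product is bicyclic as drawn: a three-membered ring of C4, the methylene carbon and N1, joined along C4-N1 to a four-membered ring of C4, N1, C3 and C7. The reacting atoms C4, C7, C3 and N1 form a ring of four atoms at the transition state.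

How much does it cost to close both rings in the same step? For the energies, barriers are counted from the minimum at the reactant end of the path; unless something else is named they are given in electronic energy, in the gas phase, at ωB97M-V/def2-TZVP//B3LYP-D3(BJ)/def2-SVP. The climb from the open chain comes out as a 55.2 kcal/mol barrier in electronic energy above the minimum at the reactant end of the path at ωB97M-V/def2-TZVP//B3LYP-D3(BJ)/def2-SVP in the gas phase. Across the whole step the computed path has a reaction energy of 28.4 kcal/mol in electronic energy between the minima at the two ends of the path at ωB97M-V/def2-TZVP//B3LYP-D3(BJ)/def2-SVP in the gas phase.

Now to the relatives. What makes them one group, and how many are there?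

The members of the class share this much: C7-C3 and C4-N1 form, and C4-C7 and N1-C3 change their bond order, from one reactant molecule, in the RGD1 data set, computed anew at B3LYP-D3(BJ)/def2-SVP. Nothing else is shared by rule. The numbers of the class are counted over the 37 reactions of this class from the RGD1 data set that we have computed anew, each with a path of our own that joins its two ends.

Where do their barriers lie? The anchor is a median barrier of the class of 75.4 kcal/mol in electronic energy above the minimum at the reactant end of the path. Toward the upper end of the spread stands a 90th-percentile barrier of the class of 99.3 kcal/mol.

What does such a card say about the present compound when this compound is kept out of the count? Here the class card's estimate of 75.4 kcal/mol for the barrier in electronic energy above the minimum at the reactant end of the path at ωB97M-V/def2-TZVP//B3LYP-D3(BJ)/def2-SVP in the gas phase, made without this reaction, came out 20.2 kcal/mol too high. How trustworthy is the card in its own hands? Tested on itself, it shows a mean absolute error of 14.7 kcal/mol for the card's own estimate of the barrier in electronic energy (the median of the other members), each member left out in turn, and for 11% of the members the left-out estimate lies within two kcal/mol of the calculated barrier.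

The geometry of the saddle point is the remaining question. How close have the two pairs of atoms come? Among the relatives there is a 10th-percentile C7-C3 length of 1.50 Å at the transition states of the class, and for the other bond a median C4-N1 length of 2.06 Å with a 10th-percentile C4-N1 length of 1.83 Å. For the carbon-carbon contact, the class card's estimate of 1.66 Å for C7-C3 at the transition state, made without this reaction, came out 0.03 Å too short. For the carbon-nitrogen contact, the class card's estimate of 2.06 Å for C4-N1 at the transition state, made without this reaction, came out 0.03 Å too short. The optimised saddle point of this reaction itself has 1.69 Å for C7-C3 and 2.09 Å for C4-N1 at the transition state. Which of the two new bonds has come further there? On that count, bond orders are Wiberg bond orders in the IAO basis, at B3LYP-D3(BJ)/def2-SVP. By this measure, at the transition state, C4-N1 is less advanced than C7-C3, and along the path the saddle point is central.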